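Start from the drawing, since that's all I'd have at a desk: `CCCc1ccc[c:5]([N+:7]#[C-:2])c1>>CCCc1ccc[c:5]([C:2]#[N:7])c1`. C5 is a carbon of a six-membered benzene ring, and both its ring neighbours carry only hydrogen. A propyl group stands meta to C5. On the left, C5 is bonded to N7, which has a formal plus charge and a triple bond to C2, the terminal carbon with the formal minus charge. On the right, C5 is bonded to C2, and N7 is the terminal atom. C5-C2 forms and C5-N7 breaks.

As drawn, from left to right, this step is a rearrangement of an isocyanide to a nitrile.

From the structures alone, the forecaster pictured a triangular arrangement with C5 partly bonded to both N7 and C2. It reasoned that nothing external would take part. The forecaster argued that the barrier would be set by bending the linear group sideways and stretching C5-N7 while the new bond was only part made. It expected the remote propyl group to have almost no effect. For the two ends, the forecaster argued that the nitrile should be the stabler side because its carbon would be normal-valent and the terminal isocyanide carbon formally divalent. It reasoned that the new carbon-carbon bond would be stronger than the carbon-nitrogen bond lost. It expected the step to run downhill.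

Time for numbers. For these notes, barriers are counted from the reactant at its lowest located minimum; unless something else is named they are given in electronic energy, in the gas phase, at ωB97M-V/def2-TZVP//B3LYP-D3(BJ)/def2-SVP. The calculation gives a 37.1 kcal/mol barrier in electronic energy above the reactant at its lowest located minimum at ωB97M-V/def2-TZVP//B3LYP-D3(BJ)/def2-SVP in the gas phase. The blind forecast of 39.0 kcal/mol for the barrier in electronic energy above the reactant at its lowest located minimum at ωB97M-V/def2-TZVP//B3LYP-D3(BJ)/def2-SVP in the gas phase came out 1.9 kcal/mol too high, which counts as a hit.

Now the two ends of the step. Between them the calculation has a -19.7 kcal/mol reaction energy in electronic energy between the separate, relaxed molecules of the two sides at ωB97M-V/def2-TZVP//B3LYP-D3(BJ)/def2-SVP in the gas phase. The blind forecast of -21.0 kcal/mol for the reaction energy in electronic energy between the separate, relaxed molecules of the two sides at ωB97M-V/def2-TZVP//B3LYP-D3(BJ)/def2-SVP in the gas phase came out 1.3 kcal/mol too low, which counts as a hit.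

Next, what "barrier" means for this same saddle point. Zero-point energy is the vibrational energy a molecule keeps even in its lowest vibrational state, which the bare electronic energy leaves out. Counting it brings me to a 35.5 kcal/mol barrier in electronic energy with zero-point energy above the reactant at its lowest located minimum at ωB97M-V/def2-TZVP//B3LYP-D3(BJ)/def2-SVP in the gas phase. Enthalpy comes with a 35.4 kcal/mol barrier in enthalpy above the reactant at its lowest located minimum at ωB97M-V/def2-TZVP//B3LYP-D3(BJ)/def2-SVP in the gas phase. The step to free energy yields a 35.6 kcal/mol barrier in free energy (harmonic, 1 atm) above the reactant at its lowest located minimum at ωB97M-V/def2-TZVP//B3LYP-D3(BJ)/def2-SVP in the gas phase. Giving the low modes their own treatment yields a 35.6 kcal/mol barrier in free energy (low modes after Grimme, 1 atm) above the reactant at its lowest located minimum at ωB97M-V/def2-TZVP//B3LYP-D3(BJ)/def2-SVP in the gas phase. Changing the standard state as well leaves a 35.6 kcal/mol barrier in free energy (low modes after Grimme, 1 M) above the reactant at its lowest located minimum at ωB97M-V/def2-TZVP//B3LYP-D3(BJ)/def2-SVP in the gas phase.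

Now the method, with the structures kept fixed. The barrier in electronic energy above the reactant at its lowest located minimum in the gas phase, always with the saddle point and the minima on both sides as optimised at B3LYP-D3(BJ)/def2-SVP, comes to 42.1 kcal/mol at B3LYP-D3(BJ)/def2-SVP, 39.3 kcal/mol at B3LYP-D3(BJ)/def2-TZVP, 42.1 kcal/mol at ωB97X-D/def2-SVP, 38.9 kcal/mol at ωB97X-D/def2-TZVP and 37.1 kcal/mol at ωB97M-V/def2-TZVP. Written as shifts, set against B3LYP-D3(BJ)/def2-SVP, B3LYP-D3(BJ)/def2-TZVP//B3LYP-D3(BJ)/def2-SVP lowers the barrier, counted from the reactant at its lowest located minimum, by 2.8 kcal/mol, both in electronic energy in the gas phase. Next, set against B3LYP-D3(BJ)/def2-SVP, ωB97X-D/def2-SVP//B3LYP-D3(BJ)/def2-SVP moves the barrier, counted from the reactant at its lowest located minimum, by 0.0 kcal/mol, which counts as about the same, both in electronic energy in the gas phase. Then, set against B3LYP-D3(BJ)/def2-SVP, ωB97X-D/def2-TZVP//B3LYP-D3(BJ)/def2-SVP lowers the barrier, counted from the reactant at its lowest located minimum, by 3.2 kcal/mol, both in electronic energy in the gas phase.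

Solvent goes last in my notes. Going from the gas phase to a conductor-like polarizable continuum model of acetonitrile at B3LYP-D3(BJ)/def2-SVP, in electronic energy, moves the barrier, counted from the reactant at its lowest located minimum, by 0.1 kcal/mol, which counts as about the same. Then, going from the gas phase to the SMD (solvation model based on density) continuum model of acetonitrile at B3LYP-D3(BJ)/def2-SVP, in electronic energy, moves the barrier, counted from the reactant at its lowest located minimum, by 0.7 kcal/mol, which counts as about the same. Next, going from the gas phase to a conductor-like polarizable continuum model of toluene at B3LYP-D3(BJ)/def2-SVP, in electronic energy, moves the barrier, counted from the reactant at its lowest located minimum, by 0.1 kcal/mol, which counts as about the same. Finally, going from the gas phase to the SMD (solvation model based on density) continuum model of toluene at B3LYP-D3(BJ)/def2-SVP, in electronic energy, moves the barrier, counted from the reactant at its lowest located minimum, by 0.4 kcal/mol, which counts as about the same.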